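The bonds to be made and broken can be read from `C[Si:1](C)(C)[N:2](c1cccc(Cl)c1)[CH:4]=[O:5]>>C[Si:1](C)(C)[O:5]/[CH:4]=[N:2]/c1cccc(Cl)c1`: Si1-O5 forms and Si1-N2 breaks. The silicon atom keeps its three methyl groups on both sides of the arrow, and the aryl ring with its chlorine stays on N2. C4 remains bonded to both N2 and O5, and its hydrogen stays in place. N2-C4 rises to a double bond, and C4-O5 drops to a single bond. Si1 thus passes along the chain of N2, C4 and O5. The step drawn here, read from left to right, is a 1,3-shift of a silyl group from nitrogen to oxygen.

The saddle point and the minima on both sides were optimised at B3LYP-D3(BJ)/def2-SVP in the gas phase, and every other level named below is a single point on those geometries. How high does this saddle point stand above the reactant? How far does that number differ from one level to another? And which sign does the reaction energy take at each level?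

Barriers are counted from the reactant at its lowest located minimum; unless something else is named they are given in electronic energy, in the gas phase, at B3LYP-D3(BJ)/def2-SVP. The opening case concerns the dispersion term itself: at B3LYP-D3(BJ)/def2-SVP, in electronic energy, the D3(BJ) dispersion term raises the barrier, counted from the reactant at its lowest located minimum, by 1.3 kcal/mol. Next the basis set alone is changed: going from B3LYP-D3(BJ)/def2-SVP to B3LYP-D3(BJ)/def2-TZVP//B3LYP-D3(BJ)/def2-SVP, in electronic energy in the gas phase, moves the barrier, counted from the reactant at its lowest located minimum, by 0.1 kcal/mol, which counts as about the same. A second functional on an unchanged basis set is the next case: going from B3LYP-D3(BJ)/def2-SVP to PBE0-D3(BJ)/def2-SVP//B3LYP-D3(BJ)/def2-SVP, in electronic energy in the gas phase, lowers the barrier, counted from the reactant at its lowest located minimum, by 1.2 kcal/mol. Two levels remain, and each departs from the geometry's own in both functional and basis set. For the first of them, going from B3LYP-D3(BJ)/def2-SVP to M06-2X/6-311+G(d,p)//B3LYP-D3(BJ)/def2-SVP, in electronic energy in the gas phase, raises the barrier, counted from the reactant at its lowest located minimum, by 1.4 kcal/mol. For the second, going from B3LYP-D3(BJ)/def2-SVP to ωB97X-D/6-311+G(d,p)//B3LYP-D3(BJ)/def2-SVP, in electronic energy in the gas phase, raises the barrier, counted from the reactant at its lowest located minimum, by 1.7 kcal/mol.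

Now the barriers themselves, taken in the order of those shifts. The geometry's own level serves as the reference and gives a barrier in electronic energy above the reactant at its lowest located minimum at B3LYP-D3(BJ)/def2-SVP in the gas phase that comes to 20.1 kcal/mol. Next in line stands a barrier in electronic energy above the reactant at its lowest located minimum at B3LYP/def2-SVP//B3LYP-D3(BJ)/def2-SVP in the gas phase that comes to 18.8 kcal/mol. The change of basis set yields a barrier in electronic energy above the reactant at its lowest located minimum at B3LYP-D3(BJ)/def2-TZVP//B3LYP-D3(BJ)/def2-SVP in the gas phase that comes to 20.0 kcal/mol. The second functional on the original basis set gives a barrier in electronic energy above the reactant at its lowest located minimum at PBE0-D3(BJ)/def2-SVP//B3LYP-D3(BJ)/def2-SVP in the gas phase that comes to 18.9 kcal/mol. The first of the two remaining levels returns a barrier in electronic energy above the reactant at its lowest located minimum at M06-2X/6-311+G(d,p)//B3LYP-D3(BJ)/def2-SVP in the gas phase that comes to 21.5 kcal/mol. The last one returns a barrier in electronic energy above the reactant at its lowest located minimum at ωB97X-D/6-311+G(d,p)//B3LYP-D3(BJ)/def2-SVP in the gas phase that comes to 21.8 kcal/mol.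

The remaining question concerns the product side of the step, where the silyl group stands on O5 and C4 carries the double bond to N2. The reference level assigns the step a reaction energy in electronic energy between the separate, relaxed molecules of the two sides at B3LYP-D3(BJ)/def2-SVP in the gas phase that comes to 2.1 kcal/mol. Next in line stands a reaction energy in electronic energy between the separate, relaxed molecules of the two sides at B3LYP/def2-SVP//B3LYP-D3(BJ)/def2-SVP in the gas phase that comes to -1.7 kcal/mol. The change of basis set yields a reaction energy in electronic energy between the separate, relaxed molecules of the two sides at B3LYP-D3(BJ)/def2-TZVP//B3LYP-D3(BJ)/def2-SVP in the gas phase that comes to 0.5 kcal/mol. The second functional gives a reaction energy in electronic energy between the separate, relaxed molecules of the two sides at PBE0-D3(BJ)/def2-SVP//B3LYP-D3(BJ)/def2-SVP in the gas phase that comes to 2.8 kcal/mol. The first of the two remaining levels returns a reaction energy in electronic energy between the separate, relaxed molecules of the two sides at M06-2X/6-311+G(d,p)//B3LYP-D3(BJ)/def2-SVP in the gas phase that comes to 1.7 kcal/mol. The last one returns a reaction energy in electronic energy between the separate, relaxed molecules of the two sides at ωB97X-D/6-311+G(d,p)//B3LYP-D3(BJ)/def2-SVP in the gas phase that comes to 3.7 kcal/mol.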